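Student: How high is the barrier for closing this diene to the four-membered ring, and how far along is the new bond at the top?

Let us begin with what the forecaster could see. It had the open chain `C[C:8](=[CH:1]\O)/[C:3](C)=[CH:9]/N`, the ring `C[C:8]1=[C:3](C)[CH:9](N)[CH:1]1O`, the list of bonds that change, and the name of the method and medium. It saw no energy, no distance and no bond order from the calculation.

Read the structures yourself. C1 carries the hydroxy group and C9 the amino group; these are the two ends of the chain. C8 and C3 are the inner carbons, each with a methyl group. In the product C1-C9 forms, and that new bond closes a ring of four atoms: C1, C8, C3 and C9. C8-C1 drops to a single bond, C3-C9 drops to a single bond, and C8-C3 rises to a double bond.

Now the reasoning from the structures alone. The forecaster reasoned that ring closure should cost energy, because a small ring is created and the conjugated system of the chain is given up. It thought that the hydroxy and amino groups would stabilise the open chain through their lone pairs, and that this support would be lost once C1 and C9 become saturated ring carbons. The forecaster expected the two neighbouring methyl groups to take something off the barrier. From a step that should end above its start, the forecaster inferred a transition state lying toward the product side. It therefore expected the two chain ends to have come close already at the top of the path.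

Then the calculation. Two conventions come before the numbers. On bonds and atoms, by bond order is meant the Wiberg bond order in the IAO basis, by charge the IAO charge. On energies, barriers are counted from the minimum at the reactant end of the path; unless something else is named they are given in electronic energy, in the gas phase, at B3LYP-D3(BJ)/def2-SVP.

As for the course of the closure, the path runs in one stage. The saddle point has a single imaginary frequency of 373i cm-1. There the calculation gives a C1-C9 distance of 2.09 Å at the transition state, with a C1-C9 bond order of 0.51. For the ring itself it gives a C1-C9 distance of 1.57 Å at the product end of the path. Around the ring, the calculation finds a C8-C1 bond order of 1.24 at the transition state, a C8-C3 bond order of 1.54 and a C3-C9 bond order of 1.22. Measured against the finished ring, C1-C9 has covered 52% of the way to its product bond order. The ends of the chain can be followed by their charges: the calculation gives C1 with a charge of 0.05 e at the reactant end of the path and C9 with a charge of -0.04 e. At the top it gives C1 with a charge of 0.02 e at the transition state and C9 with a charge of -0.04 e.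

Now your question about the height. The calculation gives a 31.3 kcal/mol barrier in electronic energy above the minimum at the reactant end of the path at B3LYP-D3(BJ)/def2-SVP in the gas phase. For the whole step it gives a reaction energy of 11.4 kcal/mol in electronic energy between the minima at the two ends of the path at B3LYP-D3(BJ)/def2-SVP in the gas phase.

That leaves the comparison, item by item. On the barrier: the blind forecast of 40.0 kcal/mol for the barrier in electronic energy above the minimum at the reactant end of the path at B3LYP-D3(BJ)/def2-SVP in the gas phase came out 8.7 kcal/mol too high. On the position of the saddle point along the path: the blind forecast that the transition state would be late does not hold: this is a central transition state. On the length of the new bond: the blind forecast of 2.15 Å for C1-C9 at the transition state came out 0.06 Å too long, which counts as a hit.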